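Which bonds change in the step below, between which atoms, and how high is its barrier? On the left of `COC(C[C:5](C)([CH3:1])[S@@:8](C)=[O:2])OC>>COC(C[C:5](C)=[CH2:1])OC.C[S:8][OH:2]`, C5 carries S8, two methyl groups and a methylene group, and that methylene group is joined to a carbon with two methoxy groups. As drawn, from left to right, this step is a sulfoxide syn elimination. One of the two methyl groups on C5 is C1, and H1 is one of the three hydrogens of C1. S8 is drawn as a stereocentre: it bears C5, a methyl group, and O2 through a double bond. The reacting atoms form one chain as drawn: H1, C1, C5, S8, O2. The C5-S8 bond and the H1-C1 bond break, and the H1-O2 bond forms. C1-C5 rises to a double bond. The link between sulfur and oxygen, drawn double on the left, is drawn single on the right. New on the right are two molecules: an alkene whose C5 now bears C1 as a methylene end, and a small molecule whose O2 bears the former H1 and S8. The two barriers told here count from the reactant at its lowest located minimum; in this class one molecule passes through the saddle point; all at B3LYP-D3(BJ)/def2-SVP, geometries and harmonic frequencies too, as an ideal gas at 298.15 K and 1 atm. A free energy of activation holds more than the electronic barrier: the changes in zero-point energy and thermal enthalpy, and the entropy change times minus the temperature. This step's barrier is 22.9 kcal/mol in electronic energy and 18.3 kcal/mol in free energy: a correction of -4.6 kcal/mol. A lone molecule gives up neither its translation nor much of its rotation on the way up, so the entropy term stays small: -0.9 kcal/mol. 127 of this class's steps give a median correction of -4.1 kcal/mol; their middle four fifths span -5.0 kcal/mol to -3.4 kcal/mol; the step told here lies inside that range. To estimate a further step of this class, take 4.1 kcal/mol off its electronic barrier and expect to be within 0.9 kcal/mol, as for at least four in five counted steps. Checked on this step itself: 18.8 kcal/mol from the rule, 18.3 kcal/mol from the calculation, a distance of 0.5 kcal/mol, inside the margin. With the geometries unchanged, a better level, ωB97M-V/def2-TZVP, gives this step an electronic barrier of 33.3 kcal/mol.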